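In `CC[C:1]#[N+:9][CH-:10][C:2]1=[C:6]([CH3:8])CCCC1>>CC/[CH:1]=[N:9]/[CH:10]=[C:2]1/CCCC[C:6]1=[CH2:8]`, the bond that breaks is H8-C8 and the bond that forms is H8-C1. The step drawn here, read from left to right, is a [1,6] shift of hydrogen from a methyl group, cis to the dipole on the far carbon of the vinyl group, to the nitrile carbon of a C-vinyl nitrile ylide, giving a 2-azatriene.

What sits around these atoms? C8 is a methyl carbon on C6, and C6 is double-bonded to C2. The reactant holds a six-membered carbon ring. C2 bears C10, the carbon with the formal negative charge. C10 is joined to N9, the atom with the formal positive charge, and N9 is triply bonded to C1, which carries an ethyl group. H8 therefore has to travel from one end of this chain to the other.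

The hydrogen is not the whole change. Comparing the two drawings, C8-C6 rises to a double bond and C2-C10 rises to a double bond, while C6-C2 drops to a single bond and C1-N9 drops from a triple to a double bond. The product shows no formal charges. How far has each bond come at the saddle point, and where between reactant and product does that point lie?

How long are the two bonds to H8 at the crossing? The two ends of the path give the scale, with H8-C8 measuring 1.11 Å at the reactant end of the path and H8-C1 measuring 1.11 Å at the product end of the path. The optimised structure has H8-C1 at 1.40 Å and H8-C8 at 1.32 Å at the transition state.

What moves in that structure? It has a single imaginary frequency of 1157i cm-1. H8-C1 makes up 50% of the stretching of the two forming and breaking bonds in the imaginary mode, and H8-C8 makes up 50% of the stretching of the two forming and breaking bonds in the imaginary mode.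

The charges are IAO charges and the bond orders are of Wiberg's kind, in the IAO basis. How far has each bond come by that measure? The two bonds to H8 carry a bond order of 0.42 for H8-C1 at the transition state and a bond order of 0.51 for H8-C8. H8-C1 has made 45% of its change in bond order, and H8-C8 has made 46% of its change in bond order. At the transition state, H8-C8 and H8-C1 are about equally far along. The saddle point is central, and the path runs in one stage.

What of the carbons between the two ends? The three carbon-carbon bonds that change in the drawing carry a bond order of 1.25 for C8-C6 at the transition state, a bond order of 1.28 for C2-C10 and a bond order of 1.49 for C6-C2. The bond drawn single on both sides of the reaction has a bond order of 1.42 for N9-C10.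

Does H8 carry charge with it as it moves? The calculation sets 0.13 e on H8 at the reactant end of the path beside 0.12 e on H8 at the transition state.

How high is the climb, and where does the step end? Unless something else is named, barriers are counted from the reactant at its lowest located minimum and given in enthalpy, in the gas phase, at B3LYP-D3(BJ)/def2-SVP. The calculation gives a barrier that comes to 10.6 kcal/mol above the reactant at its lowest located minimum, in enthalpy at B3LYP-D3(BJ)/def2-SVP in the gas phase. Next comes a reaction energy that comes to -20.3 kcal/mol between the reactant and the product, each at its lowest located minimum, in enthalpy at B3LYP-D3(BJ)/def2-SVP in the gas phase.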